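`C[C:5]1=[C:7](Cc2ccccc2)[C:3](=O)[C:1](=[O:4])[N:8]1C`

N8-C1 and C1-C3 are the two bonds to watch in this step: `C[C:5]1=[C:7](Cc2ccccc2)[C:3](=O)[C:1](=[O:4])[N:8]1C>>C/[C:5]([C:7](Cc1ccccc1)=[C:3]=O)=[N:8]\C.[C-:1]#[O+:4]`. Both break, and as drawn no new connection appears between atoms that were apart: the other four changes all run between atoms already bonded in the reactant. One molecule goes in and two come out.

The step drawn here, read from left to right, is a loss of carbon monoxide from a pyrrole-2,3-dione to an imidoylketene.

Reading the reactant, for later me: the ring is five-membered and holds N8, C1, C3, C7 and C5, in that order. C1 carries the oxygen O4 and sits between N8 and C3, so it is an amide carbonyl carbon. C3 is the neighbouring ketone carbon, with its own oxygen, and it bonds on to C7. C7 and C5 share the ring's carbon-carbon double bond. Now the groups: N8 bears a methyl group, C5 bears a methyl group, and C7 bears a benzyl group. C1 and C3 carry nothing beyond their oxygens and their ring neighbours. The methylene carbon of the benzyl group is the atom that touches C7, and its phenyl ring stays untouched across the step.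

Now the bookkeeping. Take C1 out with O4: N8-C1 breaks and C1-C3 breaks. That leaves C1 bonded to O4 alone, and C1-O4 rises to a triple bond, drawn as carbon monoxide with a formal minus charge on C1 and a formal plus charge on O4. N8 keeps its methyl group and C5, and N8-C5 rises to a double bond, which gives the imine part of the product. C7-C5 drops to a single bond. C3-C7 rises to a double bond. C3 keeps its oxygen, so it carries two double bonds, and that is the ketene unit. The five-membered ring is gone: the organic product is an open chain running N8, C5, C7, C3, with the oxygen on C3. A quick valence check on the drawn product: C5 has its methyl group, C7 and the double bond to N8; C7 has its benzyl group, C5 and the double bond to C3.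

At B3LYP-D3(BJ)/def2-SVP in the gas phase: electronic energies, counted from the minimum at the reactant end of the path; a bond's progress is the share made of its change in Wiberg bond order between the path's two ends. This step's barrier is 50.7 kcal/mol and its reaction energy +42.5 kcal/mol. The saddle point has N8-C1 at 2.11 Å (bond order 0.31) and C1-C3 at 2.36 Å (bond order 0.19). There the two breaking bonds have come 76% of their way on the mean; in its class, 49 steps computed alike, the median is 75% and eight of ten lie between 71% and 78%: this step lies inside that span. Halved at the median of their reaction energies, +39.7 kcal/mol, these steps show a median of 73% at the saddle points of the less uphill half and of 75% in the other half: in this class the bonds have come less far at the saddle points of the less uphill steps; this step is of the more uphill half. Three classes computed alike, in the order of their median reaction energies, each with that median and with the median of how far the bonds have come at its saddle points: 196 steps of the kind a retro-Diels-Alder loss of dinitrogen from the bicyclic adduct of an azine and an alkene: -35.2 kcal/mol, 39%; 68 steps of the kind a [2+2] cycloaddition of two ketenes to a cyclobutane-1,3-dione: -27.8 kcal/mol, 39%; this step's own class, 49 steps: +39.7 kcal/mol, 75%. Within 4 points of the median of this step's class: there lie eight of ten or more of its steps, and so much a next step of the class has to allow for; less far the less uphill that next step is. This step's reaction energy is better taken from ωB97M-V/def2-TZVP, which on the same geometries gives +33.7 kcal/mol. At ωB97M-V/def2-TZVP the median reaction energy for this step's class would be about +31 kcal/mol in place of +39.7 kcal/mol.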